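The case under discussion begins with a small ketone, `C[C:4](=[O:2])[C@@H:1]([SiH3:9])c1cccnc1`. The carbonyl carbon C4 bears a methyl group and the oxygen O2. Its neighbour C1 carries a hydrogen, a pyridyl ring and the silyl group, whose silicon is Si9. C1 thus has four different groups, so it is a stereocentre, and the second starting structure, `C[C:4](=[O:2])[C@H:1]([SiH3:9])c1cccnc1`, is the same ketone with the opposite configuration at that carbon. These structures are mirror images, and either enantiomer can take either of the paths described below. The silicon is bonded to C1, and the oxygen that will receive it sits on the adjacent carbon.

The change as drawn is `C[C:4](=[O:2])[C@H:1](c1cccnc1)[SiH3:9]>>C/[C:4]([O:2][SiH3:9])=[CH:1]\c1cccnc1`. Si9-C1 breaks and Si9-O2 forms. In the drawing, C1-C4 rises to a double bond and C4-O2 drops to a single bond. C1 keeps its hydrogen and its ring, C4 keeps its methyl group, and the stereocentre is lost.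

The bonds that change are therefore the same on both paths, and what distinguishes the paths is the geometry of the new double bond. One leads to the E-alkene `C/[C:4](=[CH:1]\c1cccnc1)[O:2][SiH3:9]`, with the pyridyl ring and O2 on opposite sides of C1-C4. The other leads to the Z-alkene `C/[C:4](=[CH:1]/c1cccnc1)[O:2][SiH3:9]`, with the ring and O2 on the same side.

The forecaster pictured the silicon bridging C1 and O2 at the saddle point. It reasoned that the methyl group on C4 and the pyridyl ring on C1 would take their positions already there. The forecaster argued that the ring should sit away from the migrating silyl group and toward the smaller methyl. It thought that this arrangement would belong to the E-alkene saddle point. The ring was also expected to stay conjugated with the forming double bond more freely on that path. The forecaster thought that the methyl group would still limit the difference. The forecaster expected that the E-alkene path would have the lower barrier, and it guessed a size for the gap.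

Barriers are counted from the reactant at its lowest located minimum; unless something else is named they are given in electronic energy, in the gas phase, at ωB97M-V/def2-TZVP//B3LYP-D3(BJ)/def2-SVP. The blind forecast that the E-alkene path would have the lower barrier holds: the barrier in electronic energy above the reactant at its lowest located minimum at ωB97M-V/def2-TZVP//B3LYP-D3(BJ)/def2-SVP in the gas phase on the Z-alkene path, 29.0 kcal/mol, is higher than that on the E-alkene path, 24.0 kcal/mol. As to the size of the separation, the blind forecast of 2.0 kcal/mol for the gap by which the E-alkene path would lie below the other, both barriers taken in electronic energy above the reactant at its lowest located minimum at ωB97M-V/def2-TZVP//B3LYP-D3(BJ)/def2-SVP in the gas phase, came out 3.0 kcal/mol too small.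

The two saddle points themselves come next. By bond order is meant the Wiberg bond order in the IAO basis, at B3LYP-D3(BJ)/def2-SVP. How far have Si9-C1 and Si9-O2 come at each transition state? Si9-C1 and Si9-O2 are about equally far along at the E-alkene transition state, and Si9-C1 and Si9-O2 are about equally far along at the Z-alkene transition state. For the place of the saddle point along the reaction coordinate, the transition state is central in both paths. Set against each other, the two paths are about the same in the mean share of their change in bond order that the two forming and breaking bonds have made, the share of its change in bond order that Si9-O2 has made, the share of its change in bond order that Si9-C1 has made and the synchronicity, all at the transition state.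

The comparison of the two paths therefore stands on their energies. In the calculation, the barrier in electronic energy above the reactant at its lowest located minimum at ωB97M-V/def2-TZVP//B3LYP-D3(BJ)/def2-SVP in the gas phase of the Z-alkene path lies 5.0 kcal/mol above that of the E-alkene path. The E-alkene path is favoured over the Z-alkene path, of the paths computed.

The two alkenes at the far end of the paths are the next point of comparison. For these products, the reaction energy in electronic energy between the reactant and the product, each at its lowest located minimum at ωB97M-V/def2-TZVP//B3LYP-D3(BJ)/def2-SVP in the gas phase on the E-alkene path, -9.6 kcal/mol, and that on the Z-alkene path, -10.1 kcal/mol, are about the same.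

Taking the barriers once more from the energies of the geometry optimisation, the barrier in electronic energy above the reactant at its lowest located minimum at B3LYP-D3(BJ)/def2-SVP in the gas phase on the Z-alkene path, 32.0 kcal/mol, is higher than that on the E-alkene path, 26.8 kcal/mol.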